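Every bond of this molecule stays in place on both sides of the step, and start and end share one drawing: `c1[cH:9][c:1](-[c:7]2[cH:2]c(O)c(c(O)c[c:4]2[CH3:8])=O)[c:3]2c(c1)ccc[cH:6]2`. The origin of both energies and geometries is a neural network potential named OrbMol v2. The moving part is the bond C7-C1, which joins a seven-membered ring, carrying a carbonyl group and hydroxyl groups on its far side, to a naphthalene unit. The motion is a rotation about the bond that joins two aromatic rings, through the flat form. Around C7-C1, C2 bears a hydrogen, C4 bears a methyl group, C9 bears a hydrogen and C3 belongs to a fused ring.

A forecaster read the drawing and set the carbonyl and hydroxyl groups aside, judging them too far from the pivot to matter beyond a faint electronic effect. The forecaster took the flat form in question as the cheaper of the pair, reasoning that the methyl brushed only H9 while H2 met H6, whereas the alternative pushed the methyl into the peri hydrogen. Even so, this passage involved simultaneous contacts on both edges, which made it harder than for a plain phenylnaphthalene and comparable to an ortho-tolyl naphthalene. The wider interior angles of the seven-membered ring, the forecaster reasoned, bent the outward bonds at C4 and C2 toward the naphthalene and tightened both contacts. The pivot bonds had to stretch and the rings had to bend, with a little puckering of the seven-membered ring as relief, while conjugation in the flat form gave back very little. On that reasoning the forecaster settled on a moderate barrier. For the start, the forecaster pictured the rings as nearly perpendicular, held there by the methyl and the peri hydrogen, with puckering leaving them a little short of a right angle.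

Gas-phase electronic energy is meant, measured from the starting form. The calculation returns a barrier of 26.7 kcal/mol. One starting conformer underlies the barrier. End minus start is 0.1 kcal/mol, too little to call one the lower. On the barrier the forecaster said 13.0 kcal/mol, which is 13.7 kcal/mol too low. A second flat form, C4 beside C3, was left out. The geometry of the passage comes next. At the saddle point C4 faces C9 and C2 faces C3. Where C4 passes C9, the nearest approach is H8···H9 at 2.00 Å. At the transition state, where C2 meets C3, H2···H6 is down to 1.78 Å. The torsion C4-C7-C1-C3 measures 171° at the saddle point. The pivot itself gives these values. The angle C7-C1-C3 runs from 120° through 126° in the transition state to 120°. C7-C1 stays at 1.50 Å throughout. The relation between the ring planes completes the account. At the saddle point the twist of one ring against the other comes to 7°; it is about 80° in the first minimum and about 85° in the second minimum. On the twist at the start the forecaster named 79°, which is about 1° too narrow. The potential was fitted to ωB97M-V with def2-TZVPD.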